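Which bonds are made in `C[Si](C)(C)[C:7](C)=[N+:9]=[N-:3].Br[C:5]#[CH:6]>>C[Si](C)(C)[C@:7]1(C)[N:9]=[N:3][CH:6]=[C:5]1Br`, and which give up bond order?

Two bonds form, C7-C5 and N3-C6. None is lost outright: C7-N9 drops to a single bond, and the triple bond C5-C6 becomes the double bond of a ring. N9-N3 is drawn as a double bond on both sides of the arrow.

Which atoms of each molecule take part? In the diazo compound `C[C:7](=[N+:9]=[N-:3])[Si](C)(C)C` the reacting chain runs C7, N9, N3. Its two ends are C7, which bears a methyl group and a trimethylsilyl group, and the terminal nitrogen N3. In the bromoalkyne `[CH:6]#[C:5]Br` the two ends are the alkyne carbons: C5 bears the bromine and C6 bears the hydrogen.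

Which end meets which? As drawn, C7 bonds to C5, the carbon with the bromine, and N3 bonds to C6, the carbon with the hydrogen. The ring of the product `C[C@@:7]1([Si](C)(C)C)[N:9]=[N:3][CH:6]=[C:5]1Br` therefore runs C7, N9, N3, C6, C5 and back to C7, which makes five ring atoms.

What has become of the atoms in that ring? C7 has three neighbours in the diazo compound and four in the product: the methyl group, the trimethylsilyl group, N9 and C5. All four are different, so C7 is a stereocentre, drawn as one of its two mirror forms. It is the one ring atom with four single bonds. The ring holds two double bonds, C5-C6 and N9-N3. The formal charges drawn on N9 and N3 in the diazo compound are gone in the product.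

What happens at the saddle point? C7-C5 and N3-C6 form in the same step. There the reacting atoms form a ring of five atoms.

What barrier lies between the open structures and the ring?

Energies are electronic, at B3LYP-D3(BJ)/def2-SVP; the barrier is counted from the complex of the two partners; each number in a solvent rests on single points at the gas-phase geometries and is set against the gas phase; 0.5 kcal/mol or less counts as about the same. The calculation gives a barrier of 14.4 kcal/mol in the gas phase.

The conductor-like model leaves the barrier unchanged to the tenth of a kcal/mol in acetonitrile and leaves it unchanged to the tenth of a kcal/mol in toluene: both count as about the same as in the gas phase.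

SMD lowers the barrier by 0.7 kcal/mol in acetonitrile and lowers it by 0.4 kcal/mol in toluene: the second counts as about the same as in the gas phase.

Between the conductor-like model and SMD the barrier differs most for acetonitrile: by 0.7 kcal/mol, SMD's being the lower.

The charges are IAO charges. The labelled atoms are, as drawn, C7 and the two nitrogens N9 and N3 of the diazo unit and the alkyne carbons C5 and C6; at them C7-C5 and N3-C6 form, C7-N9 drops to a single bond, and the triple bond C5-C6 becomes a double bond.

At the transition state the labelled atoms bear 0.23 e less charge, signs aside, than at the reactant end of the path.

Take 100 steps computed alike whose labelled atoms bear over 0.10 e less charge, signs aside, at the transition state: acetonitrile in the conductor-like model lowers the barrier in 31 of them, leaves it about the same in 35 and raises it in 34; this step is among the 35 with about the same barrier; in SMD acetonitrile lowers this step's barrier.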